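In `CO[C:2](=[CH2:1])[CH2:4][O:3][S@:9](=O)c1ccccc1>>CO[C:2]([CH2:1][S:9](=O)(c1ccccc1)=[O:3])=[CH2:4]`, the bond C1-S9 has to be made and the bond C4-O3 has to be broken. The chain runs from the methylene end C1 to C2, which carries the methoxy group, and on to C4, O3 and the sulfur S9, which carries a phenyl group and a second oxygen. C1-C2 drops to a single bond and C2-C4 rises to a double bond. O3-S9 rises to a double bond as well.

As drawn, from left to right, this step is a [2,3] rearrangement of an allyl sulfinate to an allyl sulfone.

Where was the geometry found? The saddle point, at which the reacting atoms form a ring of five atoms, and the minima on both sides were optimised at B3LYP-D3(BJ)/def2-SVP in gas phase. Every other level here is a single point on those geometries.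

How high is the barrier, how far does the number differ from level to level, and what reaction energy goes with each level? Unless something else is named, an energy here is an electronic energy at B3LYP-D3(BJ)/def2-SVP in the gas phase and a barrier is counted from the reactant at its lowest located minimum.

What does each change of level do to the barrier? The first change touches the basis set alone. Here, from B3LYP-D3(BJ)/def2-SVP to B3LYP-D3(BJ)/6-31G(d)//B3LYP-D3(BJ)/def2-SVP the barrier, counted from the reactant at its lowest located minimum, falls by 2.9 kcal/mol; both barriers are in electronic energy in the gas phase.

The next two levels carry another functional, the first with the basis set of the geometry's own level and the second with a different one. For the first of them, from B3LYP-D3(BJ)/def2-SVP to PBE0-D3(BJ)/def2-SVP//B3LYP-D3(BJ)/def2-SVP the barrier, counted from the reactant at its lowest located minimum, rises by 2.8 kcal/mol; both barriers are in electronic energy in the gas phase. For the second, from B3LYP-D3(BJ)/def2-SVP to PBE0-D3(BJ)/def2-TZVP//B3LYP-D3(BJ)/def2-SVP the barrier, counted from the reactant at its lowest located minimum, falls by 3.2 kcal/mol; both barriers are in electronic energy in the gas phase.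

Two further levels share one basis set, each with a functional of its own. With the first of these, from B3LYP-D3(BJ)/def2-SVP to ωB97M-V/def2-TZVP//B3LYP-D3(BJ)/def2-SVP the barrier, counted from the reactant at its lowest located minimum, rises by 2.9 kcal/mol; both barriers are in electronic energy in the gas phase. With the second, from B3LYP-D3(BJ)/def2-SVP to ωB97X-D/def2-TZVP//B3LYP-D3(BJ)/def2-SVP the barrier, counted from the reactant at its lowest located minimum, rises by 1.5 kcal/mol; both barriers are in electronic energy in the gas phase.

Where, then, do the barriers themselves stand? In the calculation, the barrier in electronic energy above the reactant at its lowest located minimum in the gas phase, always with the saddle point and the minima on both sides as optimised at B3LYP-D3(BJ)/def2-SVP, comes to 39.6 kcal/mol at B3LYP-D3(BJ)/def2-SVP, 36.7 kcal/mol at B3LYP-D3(BJ)/6-31G(d), 42.4 kcal/mol at PBE0-D3(BJ)/def2-SVP, 36.4 kcal/mol at PBE0-D3(BJ)/def2-TZVP, 42.5 kcal/mol at ωB97M-V/def2-TZVP and 41.1 kcal/mol at ωB97X-D/def2-TZVP.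

What separates `C=C(CO[S@](=O)c1ccccc1)OC` from `C=C(CS(=O)(=O)c1ccccc1)OC` in energy? The step comes with a reaction energy of 1.9 kcal/mol between the reactant and the product, each at its lowest located minimum, in electronic energy at B3LYP-D3(BJ)/def2-SVP in the gas phase. The change of basis set brings a reaction energy of -2.9 kcal/mol between the reactant and the product, each at its lowest located minimum, in electronic energy at B3LYP-D3(BJ)/6-31G(d)//B3LYP-D3(BJ)/def2-SVP in the gas phase. The next level in line shows a reaction energy of -1.3 kcal/mol between the reactant and the product, each at its lowest located minimum, in electronic energy at PBE0-D3(BJ)/def2-SVP//B3LYP-D3(BJ)/def2-SVP in the gas phase. Its partner with the other basis set shows a reaction energy of -14.7 kcal/mol between the reactant and the product, each at its lowest located minimum, in electronic energy at PBE0-D3(BJ)/def2-TZVP//B3LYP-D3(BJ)/def2-SVP in the gas phase. The step then carries a reaction energy of -11.7 kcal/mol between the reactant and the product, each at its lowest located minimum, in electronic energy at ωB97M-V/def2-TZVP//B3LYP-D3(BJ)/def2-SVP in the gas phase. The final level in the series gives a reaction energy of -13.7 kcal/mol between the reactant and the product, each at its lowest located minimum, in electronic energy at ωB97X-D/def2-TZVP//B3LYP-D3(BJ)/def2-SVP in the gas phase.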